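What did the forecaster have? It saw the structures, the bonds that change, the level and the medium, and it saw no number of the calculation. I write the reaction out: `C[CH3:9].[H]/N=[C:7](/C)[N:8](N)N>>[H]/N=[C:7](/C)[CH2:9]C.N[NH:8]N`. Partner A is `C[CH3:9]`, which bears H9 and C9, and partner B is `[H]/N=[C:7](/C)[N:8](N)N`, which bears C7 and N8. I read the drawing. Partner A offers a carbon-hydrogen bond at C9. Partner B has N8 bound to C7, and N8 carries two amino groups. Two bonds form, C7-C9 and N8-H9. Two bonds break, C9-H9 and N8-C7. The reacting atoms make a ring of four atoms at the transition state.

Now the forecaster's reasoning. The forecaster reasoned that a square, concerted four-centre arrangement would be intrinsically poor. It argued that the carbon-hydrogen bond of partner A would be strong and unactivated. The forecaster reasoned that C9 would offer no lone pair or pi system to help. Its barrier should then resemble that of uncatalysed alkane carbon-hydrogen metathesis. The forecaster judged that the two amino groups should make N8 a reasonably good acceptor for the hydrogen. It reasoned that the step should be roughly thermoneutral. A concerted step of that kind should have a central transition state. The forecaster pictured H9 shared roughly evenly between C9 and N8. C9-H9 should be stretched well beyond its normal length, and N8-H9 should stay clearly longer than in the product.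

I turn to the calculation. The saddle point has a single imaginary frequency of 1019i cm-1. C9-H9 makes up 79% of the stretching of the four forming and breaking bonds in the imaginary mode. I take the bond that H9 leaves. I start from C9-H9 measuring 1.10 Å at the reactant end of the path. Then comes C9-H9 measuring 1.75 Å at the transition state. The forecast of 1.42 Å for C9-H9 was 0.33 Å too short.

Now the bond that receives H9. For scale I note N8-H9 measuring 1.02 Å at the product end of the path. The optimised structure has N8-H9 measuring 1.11 Å at the transition state. The forecast of 1.30 Å for N8-H9 was 0.19 Å too long.

The heavy atoms of the ring are next. I note N8-C7 measuring 1.40 Å at the reactant end of the path, then N8-C7 measuring 1.60 Å at the transition state. I also note C7-C9 measuring 2.30 Å, then C7-C9 measuring 1.52 Å at the product end of the path.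

How far have the bonds come? By bond order is meant the Wiberg bond order in the IAO basis, by charge the IAO charge. The hydrogen in transit shows a C9-H9 bond order of 0.18 at the transition state and an N8-H9 bond order of 0.64. C9-H9 has covered 81% of the way to its product bond order, and N8-H9 has covered 70% of the way to its product bond order. C7-C9 has covered 31% of the way to its product bond order, and N8-C7 has covered 32% of the way to its product bond order. On average the four forming and breaking bonds stand at 54% of their change in bond order. The blind forecast that the transition state would be central holds: the transition state is central.

I follow the path itself: along the path the bonds change in one stage. Along the path C9-H9 and N8-H9 change together, and along the path C9-H9 changes before N8-C7.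

Charge comes next. On the migrating atom I see a charge of 0.12 e on H9 at the reactant end of the path, then a charge of 0.29 e on H9 at the transition state. Between the partners, partner B has given up 0.13 e of charge at the transition state, and partner A has taken up 0.13 e of charge at the transition state.

Now the energy. Barriers are counted from the separated molecules; unless something else is named they are given in electronic energy, in the gas phase, at B3LYP-D3(BJ)/def2-SVP. I check the frontier orbitals. The gap from the HOMO of partner A to the LUMO of partner B, 10.0 eV, is larger than the gap from the HOMO of partner B to the LUMO of partner A, 8.0 eV. I go on to the cost of shape. The electronic distortion energy of partner A at B3LYP-D3(BJ)/def2-SVP in the gas phase, 66.6 kcal/mol, is larger than that of partner B, 23.6 kcal/mol. Next comes an electronic interaction energy of -10.3 kcal/mol between the two distorted partners at the transition state at B3LYP-D3(BJ)/def2-SVP in the gas phase. For the step as a whole I get a reaction energy of 12.3 kcal/mol in electronic energy between the separate, relaxed molecules of the two sides at B3LYP-D3(BJ)/def2-SVP in the gas phase. The climb itself comes out as a 79.8 kcal/mol barrier in electronic energy above the separated molecules at B3LYP-D3(BJ)/def2-SVP in the gas phase. The blind forecast of 78.0 kcal/mol for the barrier in electronic energy above the separated molecules at B3LYP-D3(BJ)/def2-SVP in the gas phase was 1.8 kcal/mol too low, which counts as a hit.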